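Let us start with `[H]/N=[C:6]([C:9]#N)/[N:2]=[C:4](/C)[CH:8]=[O:5]` and simply read what is attached to what. C4 carries a methyl group, the imine nitrogen N2 and the aldehyde carbon C8, whose oxygen is O5. On the other side of N2 sits C6, which bears an imino group with its hydrogen and the cyano carbon C9. You have a chain running O5, C8, C4, N2, C6, C9.

Now look at `C[C:4]1([N:2]=[C:6]=N)[O:5][CH:8]1[C:9]#N`. What has happened to the cyano group? It has left C6 and arrived at C8: C6-C9 breaks and C8-C9 forms. What has happened to the oxygen? C4-O5 forms, so O5, C8 and C4 now make up a three-membered ring in the product as drawn. C8-O5 drops to a single bond, C4-N2 drops to a single bond, and C6-N2 rises to a double bond, which leaves C6 doubly bonded to nitrogen on both sides. At the saddle point the reacting atoms form a ring of six atoms, the same six you met in the chain.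

The saddle point and the minima on either side of it were optimised at B3LYP-D3(BJ)/def2-SVP; every other level you will meet is a single point on those structures. Two questions are open. How high is the climb for a step that moves a cyano group and closes a small ring in one go? And how much does that height move when you change the level?

You need a convention to begin with: unless something else is named, an energy here is an electronic energy at B3LYP-D3(BJ)/def2-SVP in the gas phase, and a barrier is counted from the minimum at the reactant end of the path. With the geometry's own level, you get a 50.8 kcal/mol barrier in electronic energy above the minimum at the reactant end of the path at B3LYP-D3(BJ)/def2-SVP in the gas phase. Take the other levels one by one; what comes next is a 51.4 kcal/mol barrier in electronic energy above the minimum at the reactant end of the path at B3LYP/def2-SVP//B3LYP-D3(BJ)/def2-SVP in the gas phase. Then you find a 54.6 kcal/mol barrier in electronic energy above the minimum at the reactant end of the path at M06-2X/def2-TZVP//B3LYP-D3(BJ)/def2-SVP in the gas phase. The remaining level yields a 55.2 kcal/mol barrier in electronic energy above the minimum at the reactant end of the path at ωB97M-V/def2-TZVP//B3LYP-D3(BJ)/def2-SVP in the gas phase.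

Where does the product end of the path lie? The calculation finds a reaction energy of 8.0 kcal/mol in electronic energy between the minima at the two ends of the path at B3LYP-D3(BJ)/def2-SVP in the gas phase. Beside it stands a reaction energy of 7.5 kcal/mol in electronic energy between the minima at the two ends of the path at B3LYP/def2-SVP//B3LYP-D3(BJ)/def2-SVP in the gas phase. You then have a reaction energy of 1.1 kcal/mol in electronic energy between the minima at the two ends of the path at M06-2X/def2-TZVP//B3LYP-D3(BJ)/def2-SVP in the gas phase, and finally a reaction energy of 5.1 kcal/mol in electronic energy between the minima at the two ends of the path at ωB97M-V/def2-TZVP//B3LYP-D3(BJ)/def2-SVP in the gas phase.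

Now the shifts of the barrier, in the same order of levels. Going from B3LYP-D3(BJ)/def2-SVP to B3LYP/def2-SVP//B3LYP-D3(BJ)/def2-SVP, in electronic energy in the gas phase, moves the barrier, counted from the minimum at the reactant end of the path, by 0.5 kcal/mol, which counts as about the same. Going from B3LYP-D3(BJ)/def2-SVP to M06-2X/def2-TZVP//B3LYP-D3(BJ)/def2-SVP, in electronic energy in the gas phase, raises the barrier, counted from the minimum at the reactant end of the path, by 3.8 kcal/mol. Going from B3LYP-D3(BJ)/def2-SVP to ωB97M-V/def2-TZVP//B3LYP-D3(BJ)/def2-SVP, in electronic energy in the gas phase, raises the barrier, counted from the minimum at the reactant end of the path, by 4.4 kcal/mol.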